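`C[C@H:4](N)[CH2:10][C:7](=O)O` opens the first reaction and `O=[C:8](O)[O:6]N[C:5](=O)[NH2:11]` opens the second reaction.

The first reaction starts from an amino acid with a chain of four carbons. At one end sits a methyl group. Next to it comes C4, a stereocentre, which carries the amino group, the hydrogen H4, the methyl group and the methylene carbon C10. C10 in turn holds the carboxyl carbon C7, with its carbonyl oxygen and its hydroxyl group. Bonds to hydrogen are found all over the molecule: three on the methyl group, H4 on C4, two on the amino nitrogen, two on C10 and one on the acid hydroxyl.

The second reaction starts from a urea derivative. Its carbonyl carbon C5 carries the free amino group N11 on one side and a nitrogen with one hydrogen on the other. That nitrogen is bonded to the oxygen O6, and O6 is bonded to C8, the carbon of a carbonic acid unit with a carbonyl oxygen and a hydroxyl group of its own. Here the bonds to hydrogen are two on N11, one on the middle nitrogen and one on the hydroxyl group at C8; neither carbon bears a hydrogen.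

`C[C@H:4](N)[CH2:10][C:7](=O)O>>C[C:4](N)=[CH2:10].O=[CH:7]O` is the whole change in the amino acid. The molecule comes apart between the methylene carbon and the carboxyl carbon: C10-C7 breaks. The carboxyl carbon does not leave bare. C4-H4 breaks and C7-H4 forms. The hydrogen ends on the departing carboxyl group, and the result is formic acid, `O=[CH:7]O`. What stays is `C[C:4](N)=[CH2:10]`, in which C4-C10 rises to a double bond. C4 keeps its methyl and amino groups, the stereocentre is gone, and C10 is now the terminal methylene end of an enamine. H4, C4, C10 and C7 are the reacting atoms, and at the transition state they form a ring of four atoms.

`O=[C:8](O)[O:6]N[C:5](=O)[NH2:11]>>O=[C:8](O)[NH2:11].O=[C:5]1N[O:6]1` is the whole change in the urea derivative. Two groups swap partners. C5-N11 breaks and C8-N11 forms: the amino group leaves the urea carbonyl and ends on the carbonic acid carbon. C8-O6 breaks and C5-O6 forms: the oxygen lets go of that same carbon and closes onto the urea carbonyl. One product, `O=[C:8](O)[NH2:11]`, is carbamic acid. The other, `O=[C:5]1N[O:6]1`, is a ring of three atoms, made of C5, the middle nitrogen and O6, with the carbonyl oxygen still on C5. The nitrogen-oxygen bond of the starting molecule is kept inside the new ring. C8, N11, C5 and O6 form a ring of four atoms at the transition state.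

Each reaction takes one open-chain molecule and cuts it in two. Each passes through a four-atom ring of reacting atoms. Each sends off a carbon that already bears a carbonyl oxygen and a hydroxyl group, with a new partner in place of the old one. In the first reaction the new partner on C7 is the hydrogen H4, and the old one was a carbon. In the second reaction the new partner on C8 is the nitrogen N11, and the old one was an oxygen. The differences go on from there. The amino acid has a carbon skeleton, and it ends with a new carbon-carbon double bond and no ring. The urea derivative has a backbone in which nitrogen and oxygen link the two carbons, and it ends with a new ring and no new double bond. In the amino acid one bond forms and two break, beside one that rises to a double bond; in the urea derivative two bonds form and two break.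

Read off the drawings, in the first reaction a hydrogen is among the atoms whose bonds form or break, in the second reaction none is; both start from one molecule and end as more than one.

The level is ωB97M-V/def2-TZVP on geometries from B3LYP-D3(BJ)/def2-SVP in the gas phase throughout; each barrier is counted from the minimum at the reactant end of the path. A frequency calculation at B3LYP-D3(BJ)/def2-SVP gives the zero-point and thermal terms; the temperature is 298.15 K. The first reaction's barrier in kcal/mol: electronic energy 72.1; with zero-point energy 68.2; enthalpy 67.9; free energy (harmonic, 1 atm) 69.3; free energy (low modes after Grimme, 1 M) 68.7. The barrier of the second reaction, kind by kind, in kcal/mol: 69.4 (electronic energy), 67.7 (with zero-point energy), 67.4 (enthalpy), 68.3 (free energy, harmonic, 1 atm), 68.2 (free energy, low modes after Grimme, 1 M). Moving the standard state from 1 atm to 1 M leaves both free-energy barriers as they are: in each reaction one species goes in and one saddle point comes out. What is left of the last step once the standard state is set aside, -0.6 in the first reaction and -0.1 kcal/mol in the second, is the low modes' treatment after Grimme.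

Set among hydrogen shifts from carbon to carbon, the first reaction's zero-point step, -3.9 kcal/mol, lies between the first and the last tenth of the 830 reactions from one molecule, where a hydrogen goes from carbon to carbon: median -3.7, first and last tenth -5.2 and -2.7 kcal/mol. Among the 2,894 reactions from one molecule with no hydrogen among the atoms whose bonds form or break, whose changing bonds close a ring of four, the zero-point step has a median of -1.9 and its first and last tenth at -3.3 and -0.8 kcal/mol: the second reaction's, -1.7 kcal/mol, lies between these two tenths. Putting the amino acid beside the urea derivative, the calculation finds that adding zero-point energy moves the first reaction's barrier by -3.9 and the second reaction's by -1.7 kcal/mol: the first reaction's step is the lower by 2.2 kcal/mol. In the computed spectra, the first reaction has nine modes above 2,500 cm-1 in the reactant and eight at the saddle point; the second has four and four; in both the first count equals the number of bonds to hydrogen atoms. Keeping an eye on C4-H4, the bond to hydrogen that breaks: of the two zero-point steps the modes above 2,500 cm-1 give -4.1 in the first reaction and -0.5 kcal/mol in the second, 3.6 kcal/mol apart, the lower in the first reaction; all other modes together give +0.2 in the first and -1.2 kcal/mol in the second. Across pairs where one partner moves a hydrogen and the other moves heavy atoms, the zero-point step is the lower where a hydrogen is among the atoms whose bonds form or break, as in 78 of 100 pairs of this kind. The modes above 2,500 cm-1 are the stretches of the bonds to hydrogen; in the first reaction the hydrogen whose bond breaks has no such stretch at the saddle point, and that stretch's zero-point energy comes off the barrier. Back to the amino acid and the urea derivative as whole molecules, the first reaction's barrier is the higher by 2.7 kcal/mol in electronic energy; in free energy (low modes after Grimme, 1 M) no more than 1.0 kcal/mol lies between the two.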